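The reactant `C[Si:1](C)(C)[C@@H:3]1[CH:4]=[CH:5][CH:8]=[C:2]1Cl` is a five-membered ring with two carbon-carbon double bonds. Its one saturated ring atom, C3, carries a hydrogen and the trimethylsilyl group; the neighbouring ring atom, C2, carries the chlorine and is one end of a double bond. The product `C[Si:1](C)(C)[C:2]1(Cl)[CH:3]=[CH:4][CH:5]=[CH:8]1` has the silyl group and the chlorine on the same carbon, C2. The silicon thus moves between two adjacent ring atoms: the Si1-C2 bond forms and the Si1-C3 bond breaks. The double bonds change places in the same step: C3-C4 rises to a double bond, C8-C5 rises to a double bond, C2-C8 drops to a single bond and C5-C4 drops to a single bond.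

How high is the saddle point of this shift? Is that height a single number, or does it depend on the kind of energy, the level of theory and the medium? One convention comes first: what follows is electronic energy at ωB97M-V/def2-TZVP on geometries from B3LYP-D3(BJ)/def2-SVP in the gas phase wherever nothing else is named, with each barrier counted from the reactant at its lowest located minimum. On this footing the calculation finds a barrier of 17.8 kcal/mol in electronic energy above the reactant at its lowest located minimum at ωB97M-V/def2-TZVP//B3LYP-D3(BJ)/def2-SVP in the gas phase. The first correction to this bare number leads to a barrier of 17.6 kcal/mol in electronic energy with zero-point energy above the reactant at its lowest located minimum at ωB97M-V/def2-TZVP//B3LYP-D3(BJ)/def2-SVP in the gas phase, and the next one to a barrier of 17.1 kcal/mol in enthalpy above the reactant at its lowest located minimum at ωB97M-V/def2-TZVP//B3LYP-D3(BJ)/def2-SVP in the gas phase. At the level of the geometries, going from electronic energy to electronic energy with zero-point energy at B3LYP-D3(BJ)/def2-SVP in the gas phase moves the barrier, counted from the reactant at its lowest located minimum, by 0.2 kcal/mol, which counts as about the same, and going from electronic energy to enthalpy at B3LYP-D3(BJ)/def2-SVP in the gas phase moves the barrier, counted from the reactant at its lowest located minimum, by 0.7 kcal/mol, which counts as about the same.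

For this shift the computed value one step on is a barrier of 18.4 kcal/mol in free energy (harmonic, 1 atm) above the reactant at its lowest located minimum at ωB97M-V/def2-TZVP//B3LYP-D3(BJ)/def2-SVP in the gas phase. The free energy of activation is the energy difference between the saddle point and the reactant that enters a rate constant. At the level of the geometries, going from electronic energy to free energy (harmonic, 1 atm) at B3LYP-D3(BJ)/def2-SVP in the gas phase moves the barrier, counted from the reactant at its lowest located minimum, by 0.6 kcal/mol, which counts as about the same. The treatment of the low modes brings a barrier of 18.3 kcal/mol in free energy (low modes after Grimme, 1 atm) above the reactant at its lowest located minimum at ωB97M-V/def2-TZVP//B3LYP-D3(BJ)/def2-SVP in the gas phase. The standard state comes next, with a barrier of 18.4 kcal/mol in free energy (harmonic, 1 M) above the reactant at its lowest located minimum at ωB97M-V/def2-TZVP//B3LYP-D3(BJ)/def2-SVP in the gas phase and a barrier of 18.3 kcal/mol in free energy (low modes after Grimme, 1 M) above the reactant at its lowest located minimum at ωB97M-V/def2-TZVP//B3LYP-D3(BJ)/def2-SVP in the gas phase.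

The same geometries then go to other levels of theory. Side by side, the barrier in electronic energy above the reactant at its lowest located minimum in the gas phase, always with the saddle point and the minima on both sides as optimised at B3LYP-D3(BJ)/def2-SVP, comes to 19.0 kcal/mol at B3LYP-D3(BJ)/def2-SVP, 20.2 kcal/mol at B3LYP/6-31G(d), 17.0 kcal/mol at M06-2X/def2-TZVP, 17.1 kcal/mol at PBE0-D3(BJ)/def2-SVP and 17.8 kcal/mol at ωB97M-V/def2-TZVP. Taken singly, going from B3LYP-D3(BJ)/def2-SVP to B3LYP/6-31G(d)//B3LYP-D3(BJ)/def2-SVP, in electronic energy in the gas phase, raises the barrier, counted from the reactant at its lowest located minimum, by 1.1 kcal/mol, and going from B3LYP-D3(BJ)/def2-SVP to M06-2X/def2-TZVP//B3LYP-D3(BJ)/def2-SVP, in electronic energy in the gas phase, lowers the barrier, counted from the reactant at its lowest located minimum, by 2.1 kcal/mol. For the remaining functional, going from B3LYP-D3(BJ)/def2-SVP to PBE0-D3(BJ)/def2-SVP//B3LYP-D3(BJ)/def2-SVP, in electronic energy in the gas phase, lowers the barrier, counted from the reactant at its lowest located minimum, by 1.9 kcal/mol.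

The medium comes last, with two continuum treatments for each of two solvents. Going from the gas phase to a conductor-like polarizable continuum model of acetonitrile at B3LYP-D3(BJ)/def2-SVP, in electronic energy, moves the barrier, counted from the reactant at its lowest located minimum, by 0.2 kcal/mol, which counts as about the same, and going from the gas phase to the SMD (solvation model based on density) continuum model of acetonitrile at B3LYP-D3(BJ)/def2-SVP, in electronic energy, moves the barrier, counted from the reactant at its lowest located minimum, by 0.2 kcal/mol, which counts as about the same. Going from the gas phase to a conductor-like polarizable continuum model of toluene at B3LYP-D3(BJ)/def2-SVP, in electronic energy, moves the barrier, counted from the reactant at its lowest located minimum, by 0.1 kcal/mol, which counts as about the same, and going from the gas phase to the SMD (solvation model based on density) continuum model of toluene at B3LYP-D3(BJ)/def2-SVP, in electronic energy, moves the barrier, counted from the reactant at its lowest located minimum, by 0.0 kcal/mol, which counts as about the same.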